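The two reactants are `N[C:1](N)=[NH:7]` and `C[C:3](=O)[NH2:8]`. In the first, C1 bears two amino groups and a double bond to the imine nitrogen N7. In the second, C3 bears a methyl group, a carbonyl oxygen and the amino nitrogen N8. Both channels give one molecule, and in both the four reacting atoms C1, N7, C3 and N8 make up a ring of four atoms at the transition state.

The fork lies in which atoms pair up across that ring. In channel 1, `N[C:1](N)=[NH:7].C[C:3](=O)[NH2:8]>>C[C:3](=O)[NH:7][C:1](N)(N)[NH2:8]`, C1-N8 forms and N7-C3 forms, while C3-N8 breaks and C1-N7 drops to a single bond. The product `C[C:3](=O)[NH:7][C:1](N)(N)[NH2:8]` has C3 bonded to N7, with the carbonyl oxygen on C3 as in the reactant, and C1 carries four nitrogen atoms. In channel 2, `N[C:1](N)=[NH:7].C[C:3](=O)[NH2:8]>>C[C:3](=O)[C:1](N)(N)[NH:7][NH2:8]`, C3-C1 forms and N8-N7 forms, while C3-N8 breaks and C1-N7 drops to a single bond. The product `C[C:3](=O)[C:1](N)(N)[NH:7][NH2:8]` has the acetyl carbon bonded to C1 and a nitrogen-nitrogen bond.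

The forecaster reasoned that channel 1 swaps nitrogen partners between a carbonyl carbon and an imine carbon. It reasoned that the carbonyl oxygen could take up charge while C3 is attacked, and that each atom of the ring would act according to its inclination. For channel 2 the forecaster argued that two electrophilic carbons would have to join. It thought that joining two nitrogens with lone pairs would be poorly matched in polarity as well. The forecaster judged that the product of channel 2 would be the weaker combination beside the amide kept in channel 1. The forecaster expected that channel 1 would have the lower transition state by a wide margin.

The saddle points are described by bond orders: the bond orders are of Wiberg's kind, in the IAO basis, at B3LYP-D3(BJ)/def2-SVP on the data set's geometries. In channel 1, N7-C3 stands at 70% of its change in bond order at the transition state of channel 1, C1-N8 stands at 47% of its change in bond order, and C3-N8 stands at 44% of its change in bond order. On the two bonds to C3: at the transition state of channel 1, N7-C3 is further along than C3-N8. In channel 2, C3-C1 stands at 59% of its change in bond order at the transition state of channel 2, N8-N7 stands at 49% of its change in bond order, and C3-N8 stands at 33% of its change in bond order. On the two bonds to C3 there: at the transition state of channel 2, C3-C1 is further along than C3-N8. On the position of the saddle points: the transition state is central in both channels.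

The next question is how high each saddle point stands, and for that a convention is needed: energies are given in electronic energy at B3LYP-D3/TZVP in the gas phase, unless something else is named, and a barrier is counted from the separate reactants, each as the data set optimised it on its own. The energies are the RGD1 data set's own, at B3LYP-D3/TZVP; the set assigned each saddle point to its reaction with a trained classifier and reports no path followed from any of them at a DFT level; bond orders and charges are ours, at B3LYP-D3(BJ)/def2-SVP on the data set's geometries. On the two barriers: the blind forecast that channel 1 would have the lower barrier holds: the barrier in electronic energy at B3LYP-D3/TZVP in the gas phase (above the separate reactants, each as the data set optimised it on its own) on channel 2, 97.6 kcal/mol, is higher than that on channel 1, 44.0 kcal/mol. The calculation gives the gap directly: the barrier in electronic energy at B3LYP-D3/TZVP in the gas phase (above the separate reactants, each as the data set optimised it on its own) of channel 2 lies 53.6 kcal/mol above that of channel 1. On its size: the blind forecast of 30.0 kcal/mol for the gap by which channel 1 would lie below the other, both barriers taken in electronic energy at B3LYP-D3/TZVP in the gas phase (above the separate reactants, each as the data set optimised it on its own), came out 23.6 kcal/mol too small. As verdict, channel 1 is favoured over channel 2, of the channels that the data set holds from this reactant. For the two product sides the calculation finds that the reaction energy in electronic energy at B3LYP-D3/TZVP in the gas phase (between the molecules of the two sides, each as the data set optimised it on its own) on channel 1, -1.7 kcal/mol, is lower than that on channel 2, 37.7 kcal/mol.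

What sets the two transition states apart? On evenness of bond change, the synchronicity at the transition state of channel 1, 0.85, and that at the transition state of channel 2, 0.85, are about the same. On the average, the mean share of their change in bond order that the three forming and breaking bonds have made at the transition state of channel 1, 54%, is larger than that at the transition state of channel 2, 47%. The bond common to both channels is the one that breaks, and the share of its change in bond order that C3-N8 has made at the transition state of channel 1, 44%, is larger than that at the transition state of channel 2, 33%. How does the barrier go with the share made by this bond? In this pair the lower barrier in electronic energy at B3LYP-D3/TZVP in the gas phase goes with the larger share of its change in bond order that C3-N8 has made at the transition state.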